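Here is the problem we put on the board: `C[C@@H:5]([OH:3])[CH2:6][CH:7]=O>>C[CH:5]=[CH2:6].O=[CH:7][OH:3]`. How high is the barrier, and which of O3-C7 and C6-C7 is further along at the transition state? The convention for the reply: energies are given in enthalpy at B97-D3/def2-mSVP in the gas phase, unless something else is named, and a barrier is counted from the reactant as the data set optimised it. The energies at B97-D3/def2-mSVP are those of the data set of Grambow, Pattanaik and Green; the set checked that the motion of the imaginary mode fits the bonds that change and reports no path followed down from the saddle point; bond orders, charges and any energy named at B3LYP-D3(BJ)/def2-SVP are ours, on the data set's geometries.

We begin by reading the drawn structures. The reactant `C[C@@H:5]([OH:3])[CH2:6][CH:7]=O` carries a hydroxyl group on C5, a methylene group at C6 and an aldehyde carbon at C7. On the product side we find `[CH2:6]=[CH:5]C` and `O=[CH:7][OH:3]`. What has to change between the two pictures? The hydroxyl oxygen O3 now sits on the aldehyde carbon, so O3-C7 forms. C5-O3 breaks, and C6-C7 breaks. C5-C6 rises to a double bond. The hydroxyl hydrogen stays on O3 in both drawings, so no hydrogen changes its partner.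

What shape does the saddle point take? The four reacting atoms O3, C5, C6 and C7 close a ring of four, with the hydroxyl group bridging between C5 and C7.

How stretched is that ring? The calculation gives lengths of 1.63 Å for O3-C7 and 1.84 Å for C6-C7 and 2.04 Å for C5-O3 at the transition state. For scale, we set beside these C6-C7 measuring 1.52 Å in the reactant as the data set optimised it and C5-O3 measuring 1.43 Å. On the other side the calculation gives O3-C7 measuring 1.36 Å in the products as the data set optimised them together.

How far has each bond come? Before we read anything, we fix the meaning of the words: charges are IAO charges and bond orders are Wiberg bond orders in the IAO basis, at B3LYP-D3(BJ)/def2-SVP on the data set's geometries. The ring at the saddle point shows a bond order of 0.65 for O3-C7 at the transition state and a bond order of 0.56 for C6-C7. As shares of the change, O3-C7 stands at 59% of its change in bond order, and C6-C7 stands at 44% of its change in bond order. That brings us to the comparison we were asked for: O3-C7 is further along than C6-C7 at the transition state. For the remaining breaking bond, C5-O3 stands at 68% of its change in bond order at the transition state. How evenly do the bonds share the change? The calculation gives a synchronicity of 0.88 at the transition state.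

Where does the saddle point stand between the two sides? On average, the three forming and breaking bonds have made 57% of their change in bond order on average at the transition state, and this is a central transition state.

Now the height. For the four-membered ring the calculation gives a barrier of 45.1 kcal/mol in enthalpy at B97-D3/def2-mSVP in the gas phase (above the reactant as the data set optimised it). How do the two sides compare in energy? The calculation gives a reaction energy of -2.8 kcal/mol in enthalpy at B97-D3/def2-mSVP in the gas phase (between the two sides as the data set optimised them). For the back reaction it gives a 47.9 kcal/mol reverse barrier in enthalpy at B97-D3/def2-mSVP in the gas phase (above the products as the data set optimised them together, as one complex).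

The answer: a barrier of 45.1 kcal/mol in enthalpy at B97-D3/def2-mSVP in the gas phase (above the reactant as the data set optimised it); O3-C7 further along than C6-C7 at the transition state.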